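Fluoro member: `C[C:2]1(C)[O:8][CH:1]=[C:7]1F>>C[C:2](C)=[C:7](F)[CH:1]=[O:8]`. Chloro member: `C[C:2]1(C)[O:8][CH:1]=[C:7]1Cl>>C[C:2](C)=[C:7](Cl)[CH:1]=[O:8]`. Each of the two reactions drawn here, read from left to right, is a four-electron ring opening of a 2H-oxete.

Same in both: the reactant is a four-membered ring of three carbons and one oxygen. Going round the ring, O8 is bonded to C2, which carries two methyl groups, and to C1, which carries one hydrogen; C1 is double-bonded to C7, and C7 is bonded to C2. As drawn, O8-C2 breaks and the ring opens there. O8-C1 rises to a double bond, C7-C2 rises to a double bond, and C1-C7 drops to a single bond. The one group changed is the halogen on C7: fluorine in the fluoro member, chlorine in the chloro member. C7 has its bonds to C1 and C2 changing, so the group sits directly on a reacting atom. Each product is an open-chain aldehyde: C1 and O8 form the aldehyde group, and C7, still bearing its halogen, links C1 to C2, which keeps its two methyl groups.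

For either member a barrier is the height above the reactant at its lowest located minimum; the numbers compared are electronic energies at B3LYP-D3(BJ)/def2-SVP; one set of geometries, from the gas phase, serves both media; two barriers that lie 1.0 kcal/mol or less apart count as too close to call. The fluoro member comes to a barrier of 25.7 kcal/mol in the gas phase, the chloro member to one of 24.6 kcal/mol: the two lie 1.1 kcal/mol apart, and the chloro member has the lower barrier. For the fluoro member the barrier in a conductor-like polarizable continuum model of acetonitrile is 23.7 kcal/mol, for the chloro member it is 22.5 kcal/mol: the two lie 1.2 kcal/mol apart, and the chloro member has the lower barrier. The change from the gas phase to the conductor-like model of acetonitrile moves the fluoro member's barrier by -2.0 kcal/mol and the chloro member's by -2.1 kcal/mol: the gap (the chloro member's barrier less the fluoro member's) goes from -1.1 kcal/mol to -1.2 kcal/mol and so moves by 0.1 kcal/mol. Taking the counted pairs of the class together, 368 pairs of 264 reactions, by size, the median move is 1.8 kcal/mol for a barrier and 0.4 kcal/mol for a gap, and eight gaps of ten move by 0.9 kcal/mol or less; counted over the 296 pairs whose gap is called in the gas phase: the same order in the conductor-like model of acetonitrile in 287, the other order in none, too close to call in 9; this pair is among those counted. As for a further pair of this class, the estimate of the gap in the conductor-like model of acetonitrile is the gap in the gas phase, to within 0.9 kcal/mol in eight cases of ten; against a gap's 0.4 kcal/mol, a barrier's own median move is 1.8 kcal/mol: twice as much or more; what is counted is how the change of medium carries through a pair, not the error of the continuum model. This pair's gap moves by 0.1 kcal/mol, within the 0.9 kcal/mol that eight of ten keep; the chloro member has the lower barrier in the gas phase and in the conductor-like model of acetonitrile alike: the order holds.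

How often such an estimate holds was counted on some computed cases of the class; for further cases it may hold less often.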